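The bonds to be made and broken carry their atom labels in the reaction as drawn: `[BH3-:1][NH3+:5].CCC/[CH:8]=[N:9]/C>>[BH2:1][NH2:5].CCC[CH2:8][NH:9]C`. The step drawn here, read from left to right, is a transfer of two hydrogens from an amine borane to an imine.

Two bonds form, H5-N9 and H1-C8, and two break, H5-N5 and B1-H1. The partner on the left is ammonia borane, `[BH3-:1][NH3+:5]`. Its boron atom B1 bears three hydrogens, one of them H1, and its nitrogen atom N5 bears three hydrogens, one of them H5. Formal charges are drawn on this pair, a negative one on B1 and a positive one on N5, and a single line joins the two atoms. The molecule as a whole is neutral as drawn. The other partner, `CCC/[CH:8]=[N:9]/C`, is an imine whose double bond is C8-N9. C8 bears one hydrogen and a propyl chain, and N9 bears a methyl group and no hydrogen. C8 and N9 are the two ends of the double bond, and each receives one hydrogen: H1 comes from B1 to C8, and H5 comes from N5 to N9. C8-N9 drops to a single bond. The propyl chain and the methyl group stay as drawn on both sides of the arrow, and so do the remaining hydrogens on B1 and N5. New in the products are the bonds H1-C8 and H5-N9: in the secondary amine `CCC[CH2:8][NH:9]C`, C8 now bears two hydrogens and N9 bears one. B1 and N5 each bear two hydrogens in aminoborane, `BN`, which is drawn free of formal charges.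

The geometries come from B3LYP-D3(BJ)/def2-SVP; the barriers, electronic energies in the gas phase, count from the separated molecules. 11.4 kcal/mol at B3LYP/def2-SVP, 5.3 kcal/mol at B3LYP-D3(BJ)/def2-SVP: this step's barrier moves by -6.1 kcal/mol between the two. The class's own record, 52 steps computed alike: a median move of -7.4 kcal/mol, eight of ten from -8.0 kcal/mol to -6.5 kcal/mol: this step lies over the upper end of that span. A next step of this class computed alike: its barrier at B3LYP/def2-SVP plus the class's median, give or take 0.9 kcal/mol, is what to expect at B3LYP-D3(BJ)/def2-SVP: it held in eight of ten or more of these steps. For this step the sum did not come within the allowance: 4.0 kcal/mol, 1.3 kcal/mol from its barrier at B3LYP-D3(BJ)/def2-SVP; taken as it is, the barrier at B3LYP/def2-SVP misses that at B3LYP-D3(BJ)/def2-SVP by 6.1 kcal/mol; this step is itself among the 52 steps counted.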